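`COC(=O)C[N+:9](=[CH2:2])[O-:4].C1COC([C:8]#[N:1])O1`

Five atoms form the ring in which the bonds change in this case: C2, N9 and O4 on one partner, C8 and N1 on the other. The reaction as drawn is `COC(=O)C[N+:9](=[CH2:2])[O-:4].C1COC([C:8]#[N:1])O1>>COC(=O)C[N:9]1[CH2:2][N:1]=[C:8](C2OCCO2)[O:4]1`. The step drawn here, read from left to right, is a 1,3-dipolar cycloaddition of a nitrone to a cyano group.

The left-hand partner, `[CH2:2]=[N+:9]([O-:4])CC(=O)OC`, has N9 at its centre. N9 bears a positive formal charge and has three neighbours: the methylene carbon C2, joined by a double bond; O4, joined by a single bond and bearing the negative formal charge; and a methylene group that links N9 to the methyl ester. The right-hand partner, `[N:1]#[C:8]C1OCCO1`, holds the cyano group, C8 and N1, with C8 attached to a ring carbon that stands between two oxygen atoms. The methyl ester and that ring lie outside the five atoms named above.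

Two bonds form, C2-N1 and O4-C8, and they close a new ring of N9, C2, N1, C8 and O4. In the drawing, C2-N9 stands double on the left and single on the right, and N1-C8 stands triple on the left and double on the right. N1 has C8 as its one neighbour on the left, and C2 and C8 as neighbours on the right. The formal charges on N9 and O4 are gone from the drawn product. The drawing gives the two ends; the heights and distances between them are for the calculation.

Unless something else is named, an energy here is an electronic energy at B3LYP-D3(BJ)/def2-SVP in the gas phase and a barrier is counted from the complex of the two partners. The bond orders are of Wiberg's kind, in the IAO basis and the charges are IAO charges.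

What are the distances C2-N1 and O4-C8 near the start of the stretch in which the bonds change? At 1% of the stretch of the path in which the bonds change, the electronic energy at B3LYP-D3(BJ)/def2-SVP in the gas phase is 4.7 kcal/mol above the complex of the two partners, with C2-N1 at 2.69 Å (bond order 0.05), O4-C8 at 2.40 Å (0.08).

Where does the transition state lie? 54% of the stretch of the path in which the bonds change lies before the transition state. How high does it stand? The calculation gives a barrier of 14.4 kcal/mol at B3LYP-D3(BJ)/def2-SVP in the gas phase, in electronic energy, above the complex of the two partners. Beside it stands a barrier of 16.1 kcal/mol at ωB97M-V/def2-TZVP//B3LYP-D3(BJ)/def2-SVP in the gas phase, in electronic energy, above the complex of the two partners. By the measure of bond order, how far has the transition state come? At the transition state the two forming bonds stand, on average, at 38% of their change in bond order; under 40% counts as early and over 60% as late, so it is early; the per cent of the stretch measures something else, the place on the way. The path runs in one stage.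

What do C2-N1 and O4-C8 look like close to that saddle point? At 51% of the stretch of the path in which the bonds change, the electronic energy at B3LYP-D3(BJ)/def2-SVP in the gas phase is 14.3 kcal/mol above the complex of the two partners, with C2-N1 at 2.15 Å (bond order 0.31), O4-C8 at 1.90 Å (0.39). At 51% of that stretch the path is not yet at its end: the energy there lies 37.4 kcal/mol above the minimum at the product end of the path. The step has a reaction energy of -23.1 kcal/mol at B3LYP-D3(BJ)/def2-SVP in the gas phase, in electronic energy, between the minima at the two ends of the path.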